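Look first at what sits on the reacting atoms. In the reactant `[H]/N=[C:2](\N)[C:1](=C)[N:6]=[O:8]` the carbon C1 carries three things: a terminal methylene group, the nitroso group through N6, and the amidine carbon C2, which itself bears an imine nitrogen and an amino group. O8 is the outer atom of the nitroso group.

Which bonds must change? In both channels C2-C1 breaks. In channel 1, `[H]/N=[C:2](\N)[C:1](=C)[N:6]=[O:8]>>[H]/N=[C:2](\N)[O:8][N:6]=[C:1]=C`, C2-O8 forms, and the reacting atoms make a ring of four at the saddle point. In channel 2, `[H]/N=[C:2](\N)[C:1](=C)[N:6]=[O:8]>>[H]/N=[C:2](\N)[N+:6]([O-:8])=[C:1]=C`, C2-N6 forms, and the ring has three atoms. You can read the products as drawn: `[H]/N=C(\N)ON=C=C` has no formal charges, while `[H]/N=C(\N)[N+]([O-])=C=C` has a positive nitrogen and a negative oxygen.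

What would you say from the structures alone? The forecaster reasoned that the amidine carbon migrates with some cationic character and would seek the atom that best offers a lone pair. It thought that the nitroso oxygen offers one readily, whereas the nitrogen would have to push charge onto oxygen. The forecaster argued that a trigonal carbon should bridge a three-atom arrangement poorly (a mistaken premise, as trigonal groups such as aryl and vinyl generally bridge well), while the four-atom arrangement could draw help from lone pairs. It reasoned that the neutral product would be the more stable one and that this should be felt at the saddle point. The forecaster expected that channel 1 would have the lower barrier by a clear margin.

Now to the two saddle points, beginning with distances. For the shift to oxygen the calculation gives lengths of 1.75 Å for C2-O8 and 1.96 Å for C2-C1 at the transition state of channel 1. For the shift to nitrogen it gives lengths of 1.96 Å for C2-N6 and 2.07 Å for C2-C1 at the transition state of channel 2. How far has each bond come? A word on the measure: by bond order is meant the Wiberg bond order in the IAO basis, at B3LYP-D3(BJ)/def2-SVP on the data set's geometries. On the four-membered ring: C2-O8 has made 52% of its change in bond order at the transition state of channel 1, and C2-C1 has made 55% of its change in bond order. On the three-membered ring: C2-N6 has made 36% of its change in bond order at the transition state of channel 2, and C2-C1 has made 69% of its change in bond order. C2-C1 is further along than C2-N6 at the transition state of channel 2. On the position of both saddle points: the transition state is central in both channels.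

You now need energies, and a convention for them: barriers are counted from the reactant as the data set optimised it on its own; unless something else is named they are given in electronic energy, in the gas phase, at B3LYP-D3/TZVP. The energies are the RGD1 data set's own, at B3LYP-D3/TZVP; the set assigned each saddle point to its reaction with a trained classifier and reports no path followed from any of them at a DFT level; bond orders and charges are ours, at B3LYP-D3(BJ)/def2-SVP on the data set's geometries. On which barrier is which: the blind forecast that channel 1 would have the lower barrier does not hold: the barrier in electronic energy at B3LYP-D3/TZVP in the gas phase (above the reactant as the data set optimised it on its own) on channel 1, 67.0 kcal/mol, is higher than that on channel 2, 60.8 kcal/mol. The calculation finds that the barrier in electronic energy at B3LYP-D3/TZVP in the gas phase (above the reactant as the data set optimised it on its own) of channel 2 lies 6.2 kcal/mol below that of channel 1. On the size of the gap: the blind forecast of 8.0 kcal/mol for the gap by which channel 1 would lie below the other, both barriers taken in electronic energy at B3LYP-D3/TZVP in the gas phase (above the reactant as the data set optimised it on its own), came out 14.2 kcal/mol too large. The verdict of the calculation is that channel 2 is favoured over channel 1, of the channels that the data set holds from this reactant. And the products? The calculation finds that the reaction energy in electronic energy at B3LYP-D3/TZVP in the gas phase (between the molecules of the two sides, each as the data set optimised it on its own) on channel 1, 3.8 kcal/mol, is lower than that on channel 2, 18.0 kcal/mol.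

What sets the two saddle points apart in the bond they share? On its bond order: the share of its change in bond order that C2-C1 has made at the transition state of channel 1, 55%, is smaller than that at the transition state of channel 2, 69%. And its length at the transition state?

In this pair the lower barrier in electronic energy at B3LYP-D3/TZVP in the gas phase goes with the longer C2-C1 distance at the transition state.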